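In `FC(F)(F)/[C:8](=[CH:5]/[C:1](c1ccc(Br)cc1)=[O:2])[O:7][SiH3:3]>>FC(F)(F)[C:8](/[CH:5]=[C:1](/c1ccc(Br)cc1)[O:2][SiH3:3])=[O:7]`, the bond to be made is O2-Si3 and the bond to be broken is O7-Si3. The step drawn here, read from left to right, is a 1,5-shift of a silyl group between the two oxygens of a silyl enol ether of a 1,3-dicarbonyl compound. The reactant, `[O:2]=[C:1](/[CH:5]=[C:8](\[O:7][SiH3:3])C(F)(F)F)c1ccc(Br)cc1`, carries its reacting atoms in one open chain: O2, C1, C5, C8, O7. O2 is a carbonyl oxygen, doubly bonded to C1 and free of silicon. C1 bears a para-bromophenyl group, with the bromine on the ring carbon opposite the point of attachment. C5 is a methine carbon with one hydrogen, joined to C1 by a single bond and to C8 by a double bond. C8 bears the trifluoromethyl group and O7. O7 is singly bonded to C8 and to Si3, and Si3 carries three hydrogens besides. C5, C8 and O7 thus make up the silyl enol ether unit, while C1 and O2 make up the ketone carbonyl. The two ends of the chain carry different groups, para-bromophenyl at C1 and trifluoromethyl at C8, so reactant and product are two different molecules. Both are neutral, with no formal charge on any atom. In the same step, O2-C1 drops to a single bond, C1-C5 rises to a double bond, C5-C8 drops to a single bond, and C8-O7 rises to a double bond. In the product, `[O:7]=[C:8](/[CH:5]=[C:1](\[O:2][SiH3:3])c1ccc(Br)cc1)C(F)(F)F`, C1 bears the para-bromophenyl group and the silylated oxygen O2, and C8, still carrying the trifluoromethyl group, is now a carbonyl carbon. Gas phase, electronic energies, barriers from the reactant at its lowest located minimum; the geometries come from B3LYP-D3(BJ)/def2-SVP. The barrier of this step: 6.2 kcal/mol at B3LYP-D3(BJ)/def2-SVP; 6.5 kcal/mol at B3LYP-D3(BJ)/def2-TZVP; the move, +0.3 kcal/mol. Of its class 96 steps are computed alike: for them that move has a median of +0.7 kcal/mol, and eight of ten lie between +0.2 kcal/mol and +1.4 kcal/mol: this step lies inside that span. For a next step of this class computed alike: add the class's median to the barrier at B3LYP-D3(BJ)/def2-SVP and allow for 0.7 kcal/mol: in eight of ten or more of these steps the sum lay that near the barrier at B3LYP-D3(BJ)/def2-TZVP. This step's own sum, 6.9 kcal/mol, misses its barrier at B3LYP-D3(BJ)/def2-TZVP by 0.4 kcal/mol: within the allowance; without the median added the miss is 0.3 kcal/mol; this step is one of the 96 steps counted.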